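Look at the two molecules as drawn, and begin with `COC(=O)[N+:3](=[O:4])[O-:5]`. Its nitrogen, N3, carries three groups: the ester group and the two oxygens O4 and O5. Now take `[CH2:8]=[CH:2]C`. What sits on its double bond? C2 carries the methyl group and one hydrogen, and C8 is a plain methylene end.

What has to happen between these two molecules? Here is the whole change, with the reacting atoms labelled: `COC(=O)[N+:3](=[O:4])[O-:5].C[CH:2]=[CH2:8]>>COC(=O)[N:3]1[O:4][CH2:8][C@@H:2](C)[O:5]1`. Two bonds form, O4-C8 and O5-C2. C8-C2 drops to a single bond, and O4-N3 drops to a single bond. Which atoms make up the new ring? Walk round it and you meet N3, O4, C8, C2 and O5, a five-membered ring. The ester group stays on N3, the methyl group stays on C2, and O5 is now bonded to that same carbon.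

Where, then, is the fork? Both paths make the very same bonds and arrive at `COC(=O)N1OC[C@@H](C)O1`. You tell them apart by name: one is the exo path, the other the endo path. On each of them the reacting atoms form a ring of five atoms at the transition state.

What would one expect from the structures alone? The forecaster reasoned that the methyl group would bring no unsaturation and so no reward for the endo arrangement. It reasoned that the ester group would lean over the forming ring and press on the methyl group on the endo path. The forecaster expected that the methyl group would meet open space on the exo path. The forecaster expected that the exo path would have the lower barrier.

Energies are given in electronic energy at ωB97M-V/def2-TZVP//B3LYP-D3(BJ)/def2-SVP in the gas phase, unless something else is named, and a barrier is counted from the separated molecules. The blind forecast that the exo path would have the lower barrier does not hold: the barrier in electronic energy above the separated molecules at ωB97M-V/def2-TZVP//B3LYP-D3(BJ)/def2-SVP in the gas phase on the exo path, 22.0 kcal/mol, and that on the endo path, 22.8 kcal/mol, are about the same.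

Now follow each path to its transition state. The bond orders are of Wiberg's kind, in the IAO basis and the charges are IAO charges, at B3LYP-D3(BJ)/def2-SVP. How do the two new bonds stand on the exo path? O5-C2 at the exo transition state, 2.01 Å, is longer than O4-C8, 1.96 Å, and at the exo transition state, O4-C8 and O5-C2 are about equally far along. Take the endo path now, with the same two bonds in view: O4-C8 at the endo transition state, 1.95 Å, is shorter than O5-C2, 2.01 Å, and O4-C8 and O5-C2 are about equally far along at the endo transition state. And where along the path does each saddle point stand? The transition state is central in both paths.

Now lay the two transition states over each other, atom by atom: the two paths are about the same in the O4-C8 distance, the O5-C2 distance, the charge on O4, the charge on O5, the charge on C8 and the charge on C2, all at the transition state.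

What about the gap between the two barriers? The barrier in electronic energy above the separated molecules at ωB97M-V/def2-TZVP//B3LYP-D3(BJ)/def2-SVP in the gas phase of the endo path and that of the exo path lie 0.8 kcal/mol apart, which counts as about the same. In the calculation, the exo path and the endo path lie too close to name a winner.

And what of the product side of each path? The reaction energy in electronic energy between the separate, relaxed molecules of the two sides at ωB97M-V/def2-TZVP//B3LYP-D3(BJ)/def2-SVP in the gas phase on the exo path, -21.6 kcal/mol, and that on the endo path, -21.6 kcal/mol, are about the same.

Look once more at the two barriers: the barrier in electronic energy above the separated molecules at B3LYP-D3(BJ)/def2-SVP in the gas phase on the exo path, 16.1 kcal/mol, and that on the endo path, 16.5 kcal/mol, are about the same.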